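Student: My notes give several barriers for one saddle point, so which of them is the barrier?

Tutor: Start with the bonds to be made in `FC(F)(F)[C:1]#[N+:6][O-:3].C/[CH:7]=[N:4]/c1ccc(F)cc1>>C[C@H:7]1[O:3][N:6]=[C:1](C(F)(F)F)[N:4]1c1ccc(F)cc1`. C1-N4 forms and O3-C7 forms, while N4-C7 drops to a single bond. C1-N6 is drawn triple on the left and double on the right. The product holds a ring of C7, O3, N6, C1 and N4, with the trifluoromethyl group on C1, the methyl group on C7 and the fluorophenyl group on N4. The step drawn here, read from left to right, is a 1,3-dipolar cycloaddition of a nitrile oxide to an imine. Two molecules enter and one leaves. How high does the saddle point stand above the two starting molecules? What happens to that height when the kind of energy changes? Which way does each change go, and how far?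

We fix the convention now: barriers are counted from the separated molecules; unless something else is named they are given in electronic energy, in the gas phase, at ωB97M-V/def2-TZVP//B3LYP-D3(BJ)/def2-SVP. On that convention the calculation gives a barrier in electronic energy above the separated molecules at ωB97M-V/def2-TZVP//B3LYP-D3(BJ)/def2-SVP in the gas phase that comes to 6.9 kcal/mol.

Student: And what about the vibrations?

Tutor: Zero-point energy is the vibrational energy that a molecule retains even in its ground vibrational state. Include that term and the step shows a barrier in electronic energy with zero-point energy above the separated molecules at ωB97M-V/def2-TZVP//B3LYP-D3(BJ)/def2-SVP in the gas phase that comes to 7.4 kcal/mol. Going from electronic energy to electronic energy with zero-point energy at B3LYP-D3(BJ)/def2-SVP in the gas phase moves the barrier, counted from the separated molecules, by 0.5 kcal/mol, which counts as about the same. The next kind of energy is enthalpy. Here the saddle point carries a barrier in enthalpy above the separated molecules at ωB97M-V/def2-TZVP//B3LYP-D3(BJ)/def2-SVP in the gas phase that comes to 7.1 kcal/mol. Going from electronic energy to enthalpy at B3LYP-D3(BJ)/def2-SVP in the gas phase moves the barrier, counted from the separated molecules, by 0.2 kcal/mol, which counts as about the same.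

Student: What does free energy do to the figure?

Tutor: Begin with the harmonic treatment, which yields a barrier in free energy (harmonic, 1 atm) above the separated molecules at ωB97M-V/def2-TZVP//B3LYP-D3(BJ)/def2-SVP in the gas phase that comes to 21.4 kcal/mol. Going from electronic energy to free energy (harmonic, 1 atm) at B3LYP-D3(BJ)/def2-SVP in the gas phase raises the barrier, counted from the separated molecules, by 14.5 kcal/mol. A different handling of the low modes brings us to a barrier in free energy (low modes after Grimme, 1 atm) above the separated molecules at ωB97M-V/def2-TZVP//B3LYP-D3(BJ)/def2-SVP in the gas phase that comes to 21.8 kcal/mol. Going from electronic energy to free energy (low modes after Grimme, 1 atm) at B3LYP-D3(BJ)/def2-SVP in the gas phase raises the barrier, counted from the separated molecules, by 14.9 kcal/mol. The standard state is the remaining choice. Moved to the molar standard state, the harmonic treatment yields a barrier in free energy (harmonic, 1 M) above the separated molecules at ωB97M-V/def2-TZVP//B3LYP-D3(BJ)/def2-SVP in the gas phase that comes to 19.5 kcal/mol. Going from electronic energy to free energy (harmonic, 1 M) at B3LYP-D3(BJ)/def2-SVP in the gas phase raises the barrier, counted from the separated molecules, by 12.6 kcal/mol. The other handling of the low modes, in that molar state, yields a barrier in free energy (low modes after Grimme, 1 M) above the separated molecules at ωB97M-V/def2-TZVP//B3LYP-D3(BJ)/def2-SVP in the gas phase that comes to 19.9 kcal/mol. Going from electronic energy to free energy (low modes after Grimme, 1 M) at B3LYP-D3(BJ)/def2-SVP in the gas phase raises the barrier, counted from the separated molecules, by 13.0 kcal/mol. Each of these is a correct barrier of one saddle point, provided its kind of energy is named with it.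

Student: And where does the step lead?

Tutor: The calculation finds a reaction energy of -41.8 kcal/mol in electronic energy between the minima at the two ends of the path at ωB97M-V/def2-TZVP//B3LYP-D3(BJ)/def2-SVP in the gas phase. The geometry level reports a reaction energy of -33.3 kcal/mol in electronic energy between the minima at the two ends of the path at B3LYP-D3(BJ)/def2-SVP in the gas phase.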